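`C1CC1[C:7]([CH:5]=[CH2:2])=[CH2:6].C[N:4]=[O:9]>>C[N:4]1[CH2:6][C:7](C2CC2)=[CH:5][CH2:2][O:9]1`

`CO[C:7]([CH:5]=[CH2:2])=[CH2:6].C[N:4]=[O:9]>>CO[C:7]1=[CH:5][CH2:2][O:9][N:4](C)[CH2:6]1`

The pair shown is made of two reactions of a single class: from left to right as drawn, a hetero-Diels-Alder reaction of a diene with a heterodienophile each time.

Notes to self. Same in both the cyclopropyl member and the methoxy member: the left-hand side holds a four-carbon chain C6, C7, C5, C2, drawn with a double bond at each end, plus a partner with a methyl group on N4 and a double bond between N4 and O9. The right-hand side of each is one six-membered ring, running N4, C6, C7, C5, C2, O9 and back to N4, with the methyl group on N4. Two bonds are new there: C6-N4 forms and C2-O9 forms, and these close the ring. No two atoms bonded on the left-hand side lose their connection. C6-C7 drops to a single bond, C5-C2 drops to a single bond and N4-O9 drops to a single bond, while C7-C5 rises to a double bond.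

The one changed group sits on C7: a cyclopropyl ring, joined through one of its carbons, in the cyclopropyl member, and a methoxy group, joined through its oxygen, in the methoxy member. On both sides of each reaction it is on an atom whose bonds change. C7 takes part in neither new bond, and it stands next to C6, which carries the new bond to N4.

Which member has the lower, that is the more negative, reaction energy is said only for differences above 1.0 kcal/mol; either member's reaction energy is a difference between the separate, relaxed molecules of the two sides: right-hand side less left-hand side; only the medium changes; the reaction energies stay electronic and at B3LYP-D3(BJ)/def2-SVP; structures are not part of the comparison: reactants and products are the gas-phase ones in both media.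

The cyclopropyl member has a reaction energy of -37.5 kcal/mol in the gas phase, the methoxy member one of -36.5 kcal/mol: a difference of 1.0 kcal/mol, too close to call.

In a conductor-like polarizable continuum model of toluene, -36.7 kcal/mol is computed as the reaction energy of the cyclopropyl member, -35.6 kcal/mol as that of the methoxy member; the cyclopropyl member's reaction energy is the lower of the two, by 1.1 kcal/mol.

Run the methoxy member's reaction forwards and the cyclopropyl member's backwards, on paper: the energy of that exchange is the methoxy member's reaction energy less the cyclopropyl member's.

As the medium changes, the cyclopropyl member's reaction energy shifts by +0.8 kcal/mol, the methoxy member's by +0.9 kcal/mol; with its sign, the difference is +1.0 kcal/mol before and +1.1 kcal/mol after the change, 0.1 kcal/mol apart.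

For this class the count runs over 479 pairs, which draw on 470 reactions: 0.3 kcal/mol is the median size of a difference's change, 1.1 kcal/mol that of a reaction energy's shift; in eight pairs out of ten the change is 0.7 kcal/mol or less; 337 pairs can be ranked in the gas phase, and in the conductor-like model of toluene the ranking is unchanged in 324, reversed in none and lost, as too close, in 13; this pair was itself counted.

In the case of one more pair from this class, take the difference in the conductor-like model of toluene to be its value in the gas phase: within 0.7 kcal/mol of that value eight times out of ten; the ranking is kept in 324 of 337 ranked pairs; one reaction energy alone shifts by 1.1 kcal/mol in the median, at least double the 0.3 kcal/mol of a difference; agreement between the two settings is counted; the accuracy of the continuum model is a separate matter.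

Held against that rule, this pair's difference changes by 0.1 kcal/mol, within the rule's 0.7 kcal/mol; and a ranking is possible in the conductor-like model of toluene (the cyclopropyl member lower) but not in the gas phase.

How often such an estimate holds was counted on some computed cases of the class; for further cases it may hold less often.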